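For the step `O=C(C(F)(F)F)[c:2]1nc[cH:7][n:9][n:3]1.CC(C)C[C:1]#[CH:6]>>CC(C)C[c:1]1[cH:7]cn[c:2](C(=O)C(F)(F)F)[cH:6]1.[N:9]#[N:3]`, how much does the barrier depend on the method of calculation, and what do I allow for on a next step of this kind?

Start with the bonds: C2-C6 and C7-C1 have to form, and C2-N3 and N9-C7 have to break. As drawn, from left to right, this step is a Diels-Alder reaction of a triazine or pyridazine with an alkyne in which dinitrogen leaves in the same kinetic step. From the saddle point the path followed at this level leads down to the aromatic ring and dinitrogen and passes the bicyclic adduct's geometry without stopping at a minimum.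

Now take the two molecules in turn. The triazine `O=C([c:2]1nc[cH:7][n:9][n:3]1)C(F)(F)F` is a six-membered ring with three nitrogen atoms. N3 and N9 are neighbours in that ring, and each is bonded to one of the two reacting ring carbons: N3 to C2, and N9 to C7. C2 carries the trifluoroacetyl group, a ketone carbonyl with a trifluoromethyl group on its far side, and C7 carries a hydrogen. The alkyne `[CH:6]#[C:1]CC(C)C` has its triple bond at the end of the chain, between C1 and C6. C1 carries the isobutyl group, and C6 is the terminal carbon, with a hydrogen.

The product `CC(C)C[c:1]1[cH:7]cn[c:2](C(=O)C(F)(F)F)[cH:6]1` is a pyridine, whose ring holds the two alkyne carbons where N3 and N9 stood. C6 lies between C2 and C1, and C1 is bonded to C7. C6-C1, a triple bond in the alkyne, is now a bond of that aromatic ring. N3 and N9 leave as `N#N`, joined to each other by a triple bond.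

The geometries come from B3LYP-D3(BJ)/def2-SVP; the barriers, electronic energies in the gas phase, count from the separated molecules. From M06-2X/def2-TZVP to ωB97M-V/def2-TZVP this step's barrier goes from 20.9 kcal/mol to 20.1 kcal/mol: by -0.8 kcal/mol. Its class, 296 steps computed alike, has a median of -0.5 kcal/mol for that change, with eight of ten from -1.0 kcal/mol to -0.1 kcal/mol: this step lies inside that span. The class's median move is small, -0.5 kcal/mol, so it is the allowance that counts; take the barrier at M06-2X/def2-TZVP of a next step computed alike and add the median of its class; the barrier at ωB97M-V/def2-TZVP should lie within 0.5 kcal/mol of that: eight of ten or more of the steps counted came within the allowance. By themselves this step's two barriers differ by 0.8 kcal/mol; the sum with the median is 20.4 kcal/mol, 0.3 kcal/mol the distance left: within the allowance. None of the 296 steps counted is this step.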